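`FC(F)[C:7]#[N+:9][S-:6].C[C:4](C)=[CH:5]c1ccco1`

Two reactants meet in this step, and the groups at their reacting atoms can be read directly from the drawing. One reactant is a three-atom chain with a heavy atom at each position: C7 carries a difluoromethyl group and is triply bonded to N9, N9 bears a formal positive charge, and the chain ends in S6, which bears a formal negative charge. The other reactant is a trisubstituted alkene. Its C4 carries two methyl groups and no hydrogen, while its C5 carries one hydrogen and a furan ring, joined through the ring carbon next to the ring oxygen. The two ends of the alkene therefore differ, and so do the two ends of the chain, one a carbon and the other a sulfur.

The reaction as drawn is `FC(F)[C:7]#[N+:9][S-:6].C[C:4](C)=[CH:5]c1ccco1>>C[C:4]1(C)[S:6][N:9]=[C:7](C(F)F)[C@@H:5]1c1ccco1`.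

The labels pair C7 with C5 and S6 with C4. The carbon bearing the difluoromethyl group thus bonds to the carbon bearing the furan ring, and the sulfur bonds to the carbon bearing the two methyl groups. C7-C5 forms and S6-C4 forms in the same step. C5-C4 drops to a single bond, and C7-N9, triple in the reactant as drawn, is a double bond in the product. Nothing leaves: every heavy atom of both reactants stands in the product `C[C:4]1(C)[S:6][N:9]=[C:7](C(F)F)[C@@H:5]1c1ccco1`. That product has a five-membered ring in which sulfur and nitrogen are bonded to each other, and it is neutral at every atom as drawn. The methyl groups stay on C4, the furan ring stays on C5, and the difluoromethyl group stays on C7. None of the bonds of the furan ring is among those that change.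

No structure was relaxed in a solvent: each number there rests on single points at the gas-phase geometries and is set against the gas phase; energies are electronic, at B3LYP-D3(BJ)/def2-SVP, the barrier counted from the complex of the two partners; 0.5 kcal/mol or less counts as about the same. For the cycloaddition of these two reactants, the calculation finds a barrier of 13.4 kcal/mol in the gas phase. For acetonitrile, the conductor-like model lowers the barrier by 0.1 kcal/mol; SMD raises it by 0.2 kcal/mol: both count as about the same as in the gas phase. For toluene, the conductor-like model lowers the barrier by 0.1 kcal/mol; SMD raises it by 0.4 kcal/mol: both count as about the same as in the gas phase. In the conductor-like model the barrier comes out about the same in acetonitrile and in toluene: 0.0 kcal/mol apart. By charge is meant the IAO charge. The labelled atoms are, as drawn, C7, N9 and S6 of the chain and C4 and C5 of the alkene: C7-C5 and S6-C4 form at them, C7-N9 drops to a double bond and C5-C4 drops to a single bond. The labelled atoms bear about as much charge, whatever its sign, at the transition state as at the reactant end of the path. In every 100 steps computed alike whose labelled atoms bear about as much charge, signs aside, at the transition state, acetonitrile in the conductor-like model lowers the barrier in 46, raises it in 18 and leaves it about the same in 36: this step belongs to the 36 with about the same barrier; in SMD acetonitrile leaves this step's barrier about the same.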